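`C[c:5]1[cH:6][n:3]o[c:1]1N`

An amino group sits on C1 and a methyl group on the neighbouring C5 in the reaction `C[c:5]1[cH:6][n:3]o[c:1]1N>>C[C:5]1=[CH:6][N:3]2O[C:1]21N`, while C6 carries one hydrogen and N3 carries no substituent. Sorted by what happens to the bonds, this step stands with steps that start from one molecule, from two public data sets, recomputed alike, in which likewise a carbon-nitrogen bond forms, an aromatic carbon-carbon bond becomes a double bond, an aromatic carbon-carbon bond becomes a single bond, an aromatic carbon-nitrogen bond becomes a single bond, an aromatic carbon-oxygen bond becomes a single bond and an aromatic nitrogen-oxygen bond becomes a single bond. Of a structure only the changing bonds, and which of them have an atom in common, decide on membership; 10 non-hydrogen atoms is the largest member's size. The reactant is an isoxazole, a five-membered aromatic ring of C1, C5, C6, N3 and one oxygen, with that oxygen bonded to both N3 and C1. In a drawing with alternating bonds, C1-C5 and C6-N3 are the double bonds and C5-C6 is a single bond. The atoms that become joined are the two neighbours of the ring oxygen: C1-N3 forms across the ring. C1-C5 drops to a single bond, C6-N3 drops to a single bond, and C5-C6 rises to a double bond. The product is a bicyclic isomer of the reactant, in which the new bond is shared by a three-membered ring, closed by the oxygen, and a four-membered ring, closed by C5 and C6. C1 is now a saturated carbon bearing the amino group, the oxygen, N3 and C5. N3 bears three single bonds, and C5 bears the methyl group and a double bond to C6. Counted from the minimum at the reactant end of the path: electronic energies, gas phase, geometries from B3LYP-D3(BJ)/def2-SVP throughout. From B3LYP/def2-SVP to B3LYP-D3(BJ)/def2-SVP this step's barrier goes from 80.4 kcal/mol to 80.9 kcal/mol: by +0.5 kcal/mol. The class's own record, 33 steps computed alike: a median move of +0.4 kcal/mol, eight of ten from 0.0 kcal/mol to +0.7 kcal/mol: this step lies inside that span. A small median move, +0.4 kcal/mol: the allowance is what to mind; for a next step computed alike expect the barrier at B3LYP-D3(BJ)/def2-SVP within 0.4 kcal/mol of its barrier at B3LYP/def2-SVP plus the class's median: in the class itself that held for eight of ten or more of the steps. With nothing added this step's barriers at B3LYP/def2-SVP and at B3LYP-D3(BJ)/def2-SVP lie 0.5 kcal/mol apart; once the median is added the distance is 0.1 kcal/mol (the sum: 80.8 kcal/mol): within the allowance. This step is one of the 33 steps counted.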